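The two reactants are `[CH3:6][C:9](=O)O` and `CC1CC1(O)[OH:2]`. In the acid, the carboxyl carbon C9 carries a doubly bonded oxygen, a hydroxyl group and the methyl carbon C6. In the diol, one carbon of a three-membered ring bears two hydroxyl groups; one of them is O2 with its hydrogen H2, and the neighbouring ring carbon carries a methyl group. The products are `CC1CC1(O)[O:2][C:9](=O)O` and `[CH4:6]`. Comparing the two sides, O2-C9 forms and H2-C6 forms, while O2-H2 breaks and C6-C9 breaks. The four reacting atoms O2, C9, C6 and H2 make up a ring of four atoms at the transition state.

From the structures alone, the forecaster reasoned that a methyl group is a very poor leaving group and that nothing is at hand to relay the proton. The forecaster thought that the bond between the methyl and carboxyl carbons would be strong and nonpolar. It reasoned that H2 would have to be delivered to a carbon that takes on carbanion character only once that bond is stretched. The barrier was therefore expected to be very high, with little help expected from the reaction energy. For the geometry, the forecaster argued that O2 would have to sit close to C9 for H2 to reach C6 within the small ring, and that the carboxyl carbon should accept the lone pair readily. The forecaster pictured C9 as close to tetrahedral, with proton transfer to the departing methyl group roughly at its middle. The new carbon-oxygen bond was thus expected to be further along than the breaking of the oxygen-hydrogen bond.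

The RGD1 data set gives the saddle point and the energies: electronic energies at B3LYP-D3/TZVP in the gas phase, each side as the set optimised it, each molecule on its own. Ours, on the set's geometries, are the bond orders (Wiberg, IAO basis) and the IAO charges, at B3LYP-D3(BJ)/def2-SVP. The set assigned the saddle point to this reaction with a trained classifier, and it reports no path followed from it at a DFT level.

The optimised saddle point has H2-C6 at 1.38 Å and O2-C9 at 1.67 Å and O2-H2 at 1.23 Å and C6-C9 at 1.98 Å at the transition state. For the new bond to the carboxyl carbon, the forecast of 1.55 Å for O2-C9 came out 0.12 Å too short, which counts as a hit. The forecast of 1.25 Å for O2-H2 came out 0.02 Å too long, which counts as a hit. How far has each bond come in bond order? In the calculation, O2-C9 has made 52% of its change in bond order, and O2-H2 has made 55% of its change in bond order. The breaking carbon-carbon bond is counted likewise: C6-C9 has made 56% of its change in bond order. The bond to the methyl carbon completes the set: H2-C6 has made 36% of its change in bond order. On the comparison of the two bonds at oxygen, the blind forecast that O2-C9 would be further along than O2-H2 at the transition state does not hold: O2-H2 and O2-C9 are about equally far along at the transition state. As to where the structure stands between the two sides, the saddle point is central.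

How high does this four-membered arrangement lie? The energies show a barrier above the separate reactants that comes to 71.4 kcal/mol. Regarding this height, the blind forecast of 80.0 kcal/mol for the barrier came out 8.6 kcal/mol too high. Between the two sides the data set finds a reaction energy of -10.9 kcal/mol. The way back, from methane and the carbonic acid monoester, faces a reverse barrier above the separate products that comes to 82.3 kcal/mol.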